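In `[NH:5]=[CH2:1].O=[C:2](O)[OH:9]>>O=[C:2](O)[NH:5][CH2:1][OH:9]`, the bonds to be made are N5-C2 and C1-O9, and the bond to be broken is C2-O9. The steps classed with this one are steps that start from two molecules, taken from a public data set and computed anew; they share one pattern of bonds with it: a carbon-nitrogen bond forms, a carbon-oxygen bond forms, a carbon-oxygen bond breaks and a carbon-nitrogen double bond becomes a single bond. In the steps of one class the same bonds change and the same ones share an atom; the members have at most 10 non-hydrogen atoms. One reactant is methanimine, `[NH:5]=[CH2:1]`, in which C1 is a methylene carbon with two hydrogens and N5 carries one hydrogen. The other reactant is carbonic acid, `O=[C:2](O)[OH:9]`: C2 is its sole carbon, doubly bonded to an unlabelled oxygen and singly bonded to two hydroxyl oxygens, and O9 is one of those two. Both reactants are neutral as drawn, and every atom of the two ends up in one product. C1-N5 drops to a single bond in the same step. At the saddle point the reacting atoms C1, N5, C2 and O9 form a ring of four atoms. The product, `O=[C:2](O)[NH:5][CH2:1][OH:9]`, is a carbamic acid with new bonds at N5 and O9: C2 now bears N5, the doubly bonded oxygen and the remaining hydroxyl group; N5 bears C1, C2 and its hydrogen; C1 bears N5, O9 and its two hydrogens, and O9 is now a hydroxyl group on C1. The geometries come from B3LYP-D3(BJ)/def2-SVP; the barriers, electronic energies in the gas phase, count from the separated molecules. At B3LYP/def2-SVP this step's barrier is 49.4 kcal/mol, at B3LYP-D3(BJ)/def2-SVP 45.8 kcal/mol: a move by -3.6 kcal/mol. For that change the class's median is -5.7 kcal/mol over 70 steps computed alike; eight of ten lie between -7.2 kcal/mol and -4.4 kcal/mol; this step lies over the upper end of that span. What carries over to a next step computed alike is the barrier at B3LYP/def2-SVP plus the class's median, with an allowance of 1.5 kcal/mol, as an estimate of the barrier at B3LYP-D3(BJ)/def2-SVP: the sum lay that near in eight of ten or more of the steps counted. With nothing added this step's barriers at B3LYP/def2-SVP and at B3LYP-D3(BJ)/def2-SVP lie 3.6 kcal/mol apart; the class's median added gives a sum of 43.7 kcal/mol, 2.1 kcal/mol away: outside the allowance. This step is one of the 70 steps counted.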